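Two bonds have to be made in `N#CC[N:7]=[N+:4]=[N-:6].CC(C)[C:1]1=[CH:5]CCC1>>CC(C)[C@@:1]12CCC[C@@H:5]1[N:7](CC#N)[N:4]=[N:6]2`: N7-C5 and N6-C1. C5-C1 drops to a single bond. N7-N4 drops to a single bond as well. The cyanomethyl group stays on N7 and the isopropyl group stays on C1. The product holds a ring of five atoms, C1, C5, N7, N4 and N6. C1 and C5 also stay in the carbon ring of five atoms.

As drawn, from left to right, this step is a 1,3-dipolar cycloaddition of an azide to an alkene.

What does this step cost? One saddle point lies between the two ends of the path, yet its barrier can be quoted as several numbers. Which energy is meant, counted from where, at which level and in which medium? Energies are given in electronic energy at ωB97M-V/def2-TZVP//B3LYP-D3(BJ)/def2-SVP in the gas phase and a barrier is counted from the separated molecules, unless something else is named. On that footing the calculation gives a barrier of 17.4 kcal/mol at ωB97M-V/def2-TZVP//B3LYP-D3(BJ)/def2-SVP in the gas phase, in electronic energy, above the separated molecules.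

What happens when the count starts elsewhere? The two molecules also form a complex, the minimum at the reactant end of the path. From that start the same saddle point carries a barrier of 21.1 kcal/mol at ωB97M-V/def2-TZVP//B3LYP-D3(BJ)/def2-SVP in the gas phase, in electronic energy, above the complex of the two partners. How far apart do the two starting points lie at the level of the geometry? Counted from the complex of the two partners the barrier in electronic energy at B3LYP-D3(BJ)/def2-SVP in the gas phase is 5.4 kcal/mol higher than counted from the separated molecules. One caution: in a basis of this size each partner borrows the other's basis functions once the two are close, which lowers the complex and the transition state by a few kcal/mol against the separated molecules (basis-set superposition).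

What does the method of the energy do to one fixed set of structures? The geometries stay as they are, and the energy alone is worked out anew. Level after level on the same structures (the saddle point and the minima on both sides, from B3LYP-D3(BJ)/def2-SVP), the barrier in electronic energy above the separated molecules in the gas phase reads 10.4 kcal/mol at B3LYP-D3(BJ)/def2-SVP, 14.6 kcal/mol at M06-2X/6-31G(d), 20.3 kcal/mol at M06-2X/def2-TZVP and 17.4 kcal/mol at ωB97M-V/def2-TZVP. Two of these values can be placed directly against the starting value. In the one case, set against B3LYP-D3(BJ)/def2-SVP, M06-2X/6-31G(d)//B3LYP-D3(BJ)/def2-SVP raises the barrier, counted from the separated molecules, by 4.2 kcal/mol; both barriers are in electronic energy in the gas phase. In the other, set against B3LYP-D3(BJ)/def2-SVP, M06-2X/def2-TZVP//B3LYP-D3(BJ)/def2-SVP raises the barrier, counted from the separated molecules, by 9.9 kcal/mol; both barriers are in electronic energy in the gas phase.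

What remains is the medium around the molecules. With the one solvent, the barrier, counted from the separated molecules, rises by 1.6 kcal/mol on the way from the gas phase into a conductor-like polarizable continuum model of acetonitrile, at B3LYP-D3(BJ)/def2-SVP, in electronic energy. Its second model gives this: the barrier, counted from the separated molecules, moves by 0.7 kcal/mol on the way from the gas phase into the SMD (solvation model based on density) continuum model of acetonitrile, at B3LYP-D3(BJ)/def2-SVP, in electronic energy: the two values count as about the same. With the other solvent, the barrier, counted from the separated molecules, moves by 0.9 kcal/mol on the way from the gas phase into a conductor-like polarizable continuum model of toluene, at B3LYP-D3(BJ)/def2-SVP, in electronic energy: the two values count as about the same. Its second model completes the set: the barrier, counted from the separated molecules, moves by 0.2 kcal/mol on the way from the gas phase into the SMD (solvation model based on density) continuum model of toluene, at B3LYP-D3(BJ)/def2-SVP, in electronic energy: the two values count as about the same.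

Where does the step lead, once both new bonds stand? The step ends with a -29.2 kcal/mol reaction energy at B3LYP-D3(BJ)/def2-SVP in the gas phase, in electronic energy, between the minima at the two ends of the path. The step ends with a -32.7 kcal/mol reaction energy at ωB97M-V/def2-TZVP//B3LYP-D3(BJ)/def2-SVP in the gas phase, in electronic energy, between the minima at the two ends of the path.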